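`C/C(C(=O)N(C)C)=[C:6]1\[CH2:3][C:4](=O)[O:2]1`

A methyl group and a dimethylamide group sit on the outer carbon of the exocyclic double bond at C6 of `C/C(C(=O)N(C)C)=[C:6]1\[CH2:3][C:4](=O)[O:2]1`. C6 belongs to a four-membered ring that runs through C3, C4 and O2. C3 is a methylene carbon between C6 and C4, C4 is a carbonyl carbon with an exocyclic oxygen, and O2 links C4 back to C6. The reaction as drawn is `C/C(C(=O)N(C)C)=[C:6]1\[CH2:3][C:4](=O)[O:2]1>>CC(C(=O)N(C)C)=[C:6]=[O:2].O=[C:4]=[CH2:3]`. The step drawn here, read from left to right, is a [2+2] cycloreversion of a 4-alkylidene beta-lactone to two ketenes. Two ring bonds break, C3-C6 and C4-O2, and they stand opposite each other in the ring. C3-C4 rises to a double bond, and O2-C6 rises to a double bond. In `CC(=[C:6]=[O:2])C(=O)N(C)C`, C6 now bears O2 and the substituted carbon through two double bonds. In `[CH2:3]=[C:4]=O`, C4 bears C3 and its carbonyl oxygen through two double bonds, and C3 is a terminal methylene. Neither product holds a ring. Both barriers are electronic energies in the gas phase, counted from the reactant at its lowest located minimum, on geometries from B3LYP-D3(BJ)/def2-SVP. This step's barrier reads 47.5 kcal/mol at B3LYP-D3(BJ)/def2-SVP and 43.5 kcal/mol at B3LYP-D3(BJ)/def2-TZVP, a move by -4.0 kcal/mol. Its class, 54 steps computed alike, has a median of -4.1 kcal/mol for that change, with eight of ten from -4.4 kcal/mol to -3.4 kcal/mol: this step lies inside that span. What carries over to a next step computed alike is the barrier at B3LYP-D3(BJ)/def2-SVP plus the class's median, with an allowance of 0.7 kcal/mol, as an estimate of the barrier at B3LYP-D3(BJ)/def2-TZVP: it held in eight of ten or more of these steps. This step's own barriers, 47.5 kcal/mol at B3LYP-D3(BJ)/def2-SVP and 43.5 kcal/mol at B3LYP-D3(BJ)/def2-TZVP, differ by 4.0 kcal/mol; adding the median gives 43.4 kcal/mol and leaves 0.1 kcal/mol: within the allowance. The 54 steps counted include this step.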